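What does the step `O=[C:6]([N:7]=[N+:2]=[N-:8])[C:3]1(c2ccncc2)CCC1>>[N:8]#[N:2].O=[C:6]=[N:7][C:3]1(c2ccncc2)CCC1` make and break, and what sits at its reacting atoms? The step drawn here, read from left to right, is a Curtius rearrangement. The bond to be made is C3-N7; the bonds to be broken are C3-C6 and N7-N2. On the left stands one molecule, the acyl azide `[N-:8]=[N+:2]=[N:7][C:6](=O)[C:3]1(c2ccncc2)CCC1`. Its carbonyl carbon C6 is bonded to the oxygen, to the ring carbon C3 and to N7, the inner end of the azide chain N7, N2, N8. In that chain N2 carries the formal positive charge and N8 the formal negative charge. C3 belongs to a four-membered ring of carbon atoms whose other three members are methylene groups. C3 also carries a pyridine ring, joined through the ring carbon opposite the pyridine nitrogen. On the right stand two molecules. The first, `[N:8]#[N:2]`, is dinitrogen, made of N8 and N2; N2-N8, drawn double in the azide, is drawn triple in this molecule. The second, `O=[C:6]=[N:7][C:3]1(c2ccncc2)CCC1`, is an isocyanate. In it C3 has passed from C6 to N7, and C6-N7 rises to a double bond. C6 now has two neighbours, the oxygen and N7, and N7 has C6 and C3 as its neighbours. Both products are neutral as drawn, with the formal charges of N2 and N8 gone. All energies are electronic energies in the gas phase; a reaction energy is the difference between the separate, relaxed molecules of the two sides; only the level of the energy changes: the geometries are those of B3LYP-D3(BJ)/def2-SVP. This step's reaction energy reads -43.5 kcal/mol at B3LYP-D3(BJ)/def2-SVP and -48.6 kcal/mol at B3LYP-D3(BJ)/def2-TZVP: a shift of -5.1 kcal/mol. For this class (224 counted steps), the same change of level shifts the reaction energy by -4.8 kcal/mol in the median, by -5.4 kcal/mol to -4.5 kcal/mol in eight of ten; this step, one of those counted, lies inside that span. Given a further step of the class, its reaction energy at B3LYP-D3(BJ)/def2-SVP less 4.8 kcal/mol stands for the one at B3LYP-D3(BJ)/def2-TZVP, with a margin of 0.6 kcal/mol, that span's farthest reach from its median; the margin tells how well the one level can stand in for the other in this class, not how accurate either is. On this step: -43.5 kcal/mol less 4.8 kcal/mol gives -48.3 kcal/mol, where B3LYP-D3(BJ)/def2-TZVP gives -48.6 kcal/mol; the difference, 0.3 kcal/mol, is inside the margin.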